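How high is the barrier when a sulfur anion bonds to this unsaturated carbonyl compound?

The reaction as drawn: `c1c(cc(OC)c(c1OC)OC)/[CH:4]=[CH:1]/[C:7](c1cc(C(=O)OCC)c2cccc(n21)C)=O.OCC[S-:6]>>c1cc(n2c(cc(C(=O)OCC)c2c1)/[C:7]([O-])=[CH:1]\[C@H:4]([S:6]CCO)c1cc(OC)c(OC)c(OC)c1)C`

The drawing shows a conjugate addition of a thiolate to an unsaturated carbonyl compound.

Which bonds change in the drawing? On the left, S6 carries the negative charge, and C4-S6 forms. On the right, the negative charge stands on the oxygen bonded to C7. C1-C4 turns into a single bond, C7-C1 turns into a double bond, and the double bond from C7 to its oxygen turns into a single bond.

What sits on the reacting atoms? C4 carries one hydrogen and a phenyl ring with three methoxy groups. C1 carries one hydrogen and stands between C4 and C7. C7 is bonded to a ring carbon next to the ring nitrogen of a fused ring system, which also bears an ester group and a methyl group. The two-carbon chain on S6 carries a hydroxyl group. A neural network potential named OrbMol v2 gave both geometries and energies. The potential was built to copy ωB97M-V with def2-TZVPD. A small network taught on like steps at the potential's target DFT level corrected geometries and energies alike.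

How close are S6 and C4 in the transition structure? The optimised structure shows C4-S6 measuring 2.39 Å in the transition state, set beside C4-S6 at 1.94 Å at the path's end.

What are the bond orders in that structure? On that count, GFN2-xTB gave the Wiberg bond orders and the charges. The saddle point has a C4-S6 bond order of 0.38 in the transition structure, with a C1-C4 bond order of 1.44 and a C7-C1 bond order of 1.26.

Which partner gives electrons? The hydroxyethanethiolate has given up electron density at the transition state, and the substrate has taken up electron density at the transition state.

That leaves the question from the opening line.

As for the energies, the zero is the complex of both partners, with gas-phase electronic energy. The step needs a 6.9 kcal/mol barrier. The barrier is counted from a single arrangement and conformer of the partners, and a lower one may exist.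

How do the two sides of the step compare? The computation yields an energy of reaction of 4.0 kcal/mol from start to end of the path. Not drawn is a hydrogen bond at all three points, from a hydroxyl hydrogen to S6. One barrier of the step, forward or back, lies near the error of the method. The saddle point lies below the separated partners.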